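`CC(C)(C)S(=O)(=O)[N:6]=[S@@:4](C)[CH2:1][CH3:5]`

H5-N6 has to be made, H5-C5 and C1-S4 have to be broken, and you can find all three in the reaction as drawn: `CC(C)(C)S(=O)(=O)[N:6]=[S@@:4](C)[CH2:1][CH3:5]>>[CH2:5]=[CH2:1].CC(C)(C)S(=O)(=O)[NH:6][S:4]C`. The step drawn here, read from left to right, is a syn elimination of a sulfilimine over five centres, the nitrogen taking the beta hydrogen, giving an alkene and a sulfenamide. What do you have on the left? You have one molecule, a sulfilimine. Its sulfur, S4, is a stereocentre: it bears a methyl group and an ethyl group, and it is double-bonded to N6. What does N6 carry besides S4? It carries a sulfonyl group, and the sulfur of that group bears a tert-butyl group. N6 has no hydrogen in the reactant. Now look at the ethyl group. C1 is its methylene carbon, joined to S4 and to C5, with two hydrogens of its own. C5 is the methyl end, and H5 is one of its three hydrogens. What is new on the right? Two molecules stand there. Ethene holds the new double bond between C5 and C1, and each of these carbons bears two hydrogens. In the sulfenamide, N6 now bears the former H5, the sulfonyl group and S4, joined to S4 by a single bond, and S4 bears the methyl group and N6. The two barriers told here count from the reactant at its lowest located minimum; in this class one molecule passes through the saddle point; all at B3LYP-D3(BJ)/def2-SVP, geometries and harmonic frequencies too, as an ideal gas at 298.15 K and 1 atm. Three terms lead from the electronic barrier to the free energy of activation: zero-point energy, thermal enthalpy, and minus the temperature times the entropy, each as a change. This step shows 25.2 kcal/mol as electronic barrier and 21.2 kcal/mol in free energy, hence a correction of -4.0 kcal/mol. The entropy term alone comes to -0.2 kcal/mol: a single molecule keeps its translation and nearly all its rotation on the way to the saddle point. Four in five corrections among 95 counted steps of this class fall between -4.2 kcal/mol and -3.1 kcal/mol; the median is -3.6 kcal/mol; the step told here lies inside that range. Take 3.6 kcal/mol off a further step's electronic barrier to estimate its barrier in free energy; of the class's counted steps at least four in five lay within the margin, 0.6 kcal/mol. Checked on this step itself: 21.6 kcal/mol from the rule, 21.2 kcal/mol from the calculation, a distance of 0.4 kcal/mol, inside the margin. B3LYP-D3(BJ)/def2-SVP puts this step's electronic barrier too low: on the same geometries ωB97M-V/def2-TZVP gives 34.3 kcal/mol.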